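`O=[C:4]1[CH:5]=[CH:8][C@@:6]1(F)c1cccnc1`

Of the bonds to be made and broken, there is one: C4-C6 breaks, and no atoms that stand apart in the reactant become bonded. The reaction as drawn is `O=[C:4]1[CH:5]=[CH:8][C@@:6]1(F)c1cccnc1>>O=[C:4]=[CH:5]/[CH:8]=[C:6](/F)c1cccnc1`. The reactant, `O=[C:4]1[CH:5]=[CH:8][C@@:6]1(F)c1cccnc1`, is a ketone built on a four-membered carbocycle, and that ring holds one carbon-carbon double bond. Going round the ring, C4 carries the carbonyl oxygen, C5 and C8 each carry one hydrogen and share the ring double bond, and C6 is the saturated ring carbon. C6 bears two substituents, a fluorine atom and a pyridyl group. The pyridyl group is attached through a ring carbon that is separated from the ring nitrogen by one further ring carbon. C6 is the stereogenic centre of the reactant, and the bond that breaks joins it directly to the carbonyl carbon C4.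

When C4-C6 breaks, the ring opens and the four former ring carbons form an unbranched chain. In the same step, C4-C5 rises to a double bond, C8-C6 rises to a double bond, and C5-C8 drops to a single bond. The product is `O=[C:4]=[CH:5]/[CH:8]=[C:6](/F)c1cccnc1`. At one end of the chain, C4 keeps the oxygen and is doubly bonded both to it and to C5, a cumulated arrangement. C5 and C8 each keep their hydrogen in the middle of the chain. At the other end, C6 keeps the fluorine atom and the pyridyl group, and both now stand on a doubly bonded carbon. As drawn, the fluorine atom is trans to C5 across C8-C6, and the pyridyl group is cis to C5.

A card of this reaction's class is counted over 59 reactions that we have computed ourselves, each with a path that joins its two ends; each is, as drawn, an electrocyclic ring opening of a cyclobutenone to a vinylketene; all of them are computed here along the path that forms the new stereogenic double bond in the (E) form, and have an aryl or hetaryl group as their varied group. A barrier counts from the minimum at the reactant end of the path; all energies are electronic, at ωB97M-V/def2-TZVP//B3LYP-D3(BJ)/def2-SVP in the gas phase. On the card the middle eight tenths of the barriers run from 24.1 kcal/mol to 37.2 kcal/mol, around a median of 29.2 kcal/mol. How far such an estimate carries, the members show: left out in turn and given the median of the others, they are missed by 4.5 kcal/mol on the mean; for 20% of them the estimate lies within two kcal/mol. Left out in its turn, this reaction is given 29.2 kcal/mol. Computed for this reaction itself, the barrier is 26.7 kcal/mol. This barrier lies inside the span in which eight of ten of the card's barriers lie. The estimate is 2.5 kcal/mol too high; this miss is smaller than the card's mean error, 4.5 kcal/mol. At the saddle point, for C4-C6 eight of ten of the card's reactions have 2.11 Å to 2.17 Å, the card estimates 2.13 Å, and the calculation gives 2.12 Å. Judged by how far the bond changes have come, the transition state is late.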